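`COc1ccc([C:8](=[O:3])[CH:7]=[C:5]=[O:1])cc1.[CH2:6]=[O:9]>>COc1ccc([C:8]2=[CH:7][C:5](=[O:1])[O:9][CH2:6][O:3]2)cc1`

`FC(F)(F)[C:8]([CH:7]=[C:5]=[O:1])=[O:3].[CH2:6]=[O:9]>>FC(F)(F)[C:8]1=[CH:7][C:5](=[O:1])[O:9][CH2:6][O:3]1`

One class holds both reactions shown: taken from left to right as drawn, either one is a [4+2] cycloaddition of an alpha-oxoketene with a carbonyl compound to a 1,3-dioxin-4-one.

Same in both reactions: the left-hand side holds two separate molecules, and one of them is formaldehyde, with C6 double-bonded to O9. The other is the alpha-oxoketene, a chain in which O3 is double-bonded to C8, C8 is singly bonded to C7, C7 is double-bonded to C5 and C5 is double-bonded to O1. The right-hand side is one molecule with a six-membered ring. Its ring path runs O3, C8, C7, C5, O9, C6 and back to O3, and O1 sits outside the ring on C5.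

Two bonds are new on the right: O3-C6 forms and C5-O9 forms. Every pair of atoms bonded on the left is still bonded on the right, so what is gone is three double bonds: C6-O9 drops to a single bond, O3-C8 drops to a single bond, and C7-C5 drops to a single bond. C8-C7 rises to a double bond.

The one change between the members is the group on C8: the trifluoromethyl member has a carbon with three fluorines there, the 4-methoxyphenyl member a benzene ring with a methoxy group para to C8. On the left C8 is the ketone carbon; on the right it is a ring carbon between O3 and C7. On both sides the group sits directly on an atom whose bonds change.

The level B3LYP-D3(BJ)/def2-SVP and electronic energy are common to the four reaction energies; one definition serves both members: right-hand side less left-hand side, taken between the separate, relaxed molecules of the two sides; which member has the lower, that is the more negative, reaction energy is said only for differences above 1.0 kcal/mol; reactants and products keep their gas-phase structures, and the solvent model is applied to these in a single-point calculation.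

Taken in the gas phase, the reaction energy is -36.9 kcal/mol in the 4-methoxyphenyl member's case and -35.2 kcal/mol in the trifluoromethyl member's; the two differ by 1.7 kcal/mol, with the 4-methoxyphenyl member the lower.

In a conductor-like polarizable continuum model of acetonitrile the reaction energy of the 4-methoxyphenyl member is -36.0 kcal/mol and that of the trifluoromethyl member -34.0 kcal/mol, so that the 4-methoxyphenyl member lies 2.0 kcal/mol lower.

The difference, the trifluoromethyl member's reaction energy less the 4-methoxyphenyl member's, is itself a reaction energy: that of a formal exchange, the trifluoromethyl member's reaction run forwards and the 4-methoxyphenyl member's run backwards.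

As the medium changes, the 4-methoxyphenyl member's reaction energy shifts by +0.9 kcal/mol, the trifluoromethyl member's by +1.2 kcal/mol; the difference between the two changes by 0.3 kcal/mol, from +1.7 kcal/mol to +2.0 kcal/mol.

For 824 pairs from 468 reactions of the class, a reaction energy shifts by 1.7 kcal/mol in the median, a difference by 0.5 kcal/mol (sizes only); eight in ten differences change by 1.1 kcal/mol at most; a lower member is named in the gas phase in 551 pairs; in the conductor-like model of acetonitrile that member stays lower in 502, gives way in 1, and the call is too close in 48; this pair is part of that count.

For a pair of the class that was not counted, no correction is applied: the difference in the gas phase is taken over in the conductor-like model of acetonitrile, and eight times out of ten that misses by 1.1 kcal/mol or less; the lower member stays the lower in 502 of 551 pairs that can be ranked; single reaction energies are shifted at least twice as much, 1.7 kcal/mol against 0.5 kcal/mol in the median; the 1.1 kcal/mol reflects how the differences scatter, not how accurate the continuum model is.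

This pair's own difference changes by 0.3 kcal/mol between the two settings, within the rule's 1.1 kcal/mol; the 4-methoxyphenyl member stays the lower member, in the gas phase and in the conductor-like model of acetonitrile.

How often such an estimate holds was counted on some computed cases of the class; for further cases it may hold less often.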